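The azide `COC(=O)[N:8]=[N+:2]=[N-:7]` carries a methoxycarbonyl group on N8; N2 stands in the middle of the nitrogen chain, and N7 at its end bears no substituent. The alkyne `CC(=O)OC[C:6]#[C:1]C` has two different ends: C6 bears the acetoxymethyl group and C1 bears a methyl group. The reacting atoms are the same on every route: N8, N2, N7, C1 and C6. Each alkyne carbon can bond to either end of the nitrogen chain, and a five-membered ring of three nitrogens and two carbons closes either way.

The fork lies in the pairing of these ends. Path 2 is drawn as `COC(=O)[N:8]=[N+:2]=[N-:7].CC(=O)OC[C:6]#[C:1]C>>COC(=O)[n:8]1[n:2][n:7][c:1](C)[c:6]1COC(C)=O`: N8-C6 and N7-C1 form, and the product `COC(=O)[n:8]1[n:2][n:7][c:1](C)[c:6]1COC(C)=O` has its acetoxymethyl group on the ring carbon joined to the nitrogen with the methoxycarbonyl group. Path 1 pairs the atoms the other way: N8-C1 and N7-C6 form, and in the product `COC(=O)n1nnc(COC(C)=O)c1C` the methyl group occupies that position.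

Several questions are open. At each transition state, has one new bond come further than its partner? How far along the path does each transition state stand? How high is each barrier, and which of the two paths has the lower one? What differs between the two products in energy?

Progress of a bond needs a definition, and by bond order is meant the Wiberg bond order in the IAO basis, at B3LYP-D3(BJ)/def2-SVP. Path 2 joins N8 to the carbon with the acetoxymethyl group and N7 to the carbon with the methyl group. How far have these two bonds come? On this path, N8-C6 stands at 22% of its change in bond order at the transition state of path 2, and N7-C1 stands at 25% of its change in bond order. In the calculation, N7-C1 and N8-C6 are about equally far along at the transition state of path 2.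

Path 1 exchanges the partners. Its transition state has the reacting atoms in a ring of five atoms. Has either of its two new bonds come further? Here, N8-C1 stands at 19% of its change in bond order at the transition state of path 1, and N7-C6 stands at 24% of its change in bond order. For this pairing too, N7-C6 and N8-C1 are about equally far along at the transition state of path 1.

Energies enter at this point. The setting, unless another is named: electronic energy, ωB97M-V/def2-TZVP//B3LYP-D3(BJ)/def2-SVP, the gas phase, with a barrier measured from the separated molecules. Both paths start from the same two molecules. Going from path 2 to path 1 lowers the barrier in electronic energy above the separated molecules at ωB97M-V/def2-TZVP//B3LYP-D3(BJ)/def2-SVP in the gas phase by 1.3 kcal/mol, from 21.1 kcal/mol to 19.8 kcal/mol. Path 1 is favoured over path 2, of the paths computed.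

What sets the two transition states apart? The overall progress of the bonds is one candidate: the mean share of their change in bond order that the two forming bonds have made at the transition state of path 2, 23%, and that at the transition state of path 1, 22%, are about the same. On the position along the reaction coordinate, the transition state is early in both paths. The balance between the two new bonds of each path is a further candidate, and the synchronicity at the transition state of path 2, 0.95, is larger than that at the transition state of path 1, 0.89.

The two products carry the same groups on different ring atoms. Between them, the reaction energy in electronic energy between the separate, relaxed molecules of the two sides at ωB97M-V/def2-TZVP//B3LYP-D3(BJ)/def2-SVP in the gas phase on path 1, -69.1 kcal/mol, is lower than that on path 2, -67.4 kcal/mol. Energies from the geometry optimisation itself come last, and the barrier in electronic energy above the separated molecules at B3LYP-D3(BJ)/def2-SVP in the gas phase on path 2, 13.6 kcal/mol, and that on path 1, 13.1 kcal/mol, are about the same.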